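Read as drawn, the hydroxy member is `[H]/N=[C:5]([C:7](=O)O)/[C:1](C)=[N:6]/N` and the methyl member is `[H]/N=[C:5]([C:7](C)=O)/[C:1](C)=[N:6]/N`. In each, C7 is a carbonyl carbon attached to C5. C5 bears an imine nitrogen and is bonded to C1, which carries a methyl group and a double bond to N6. N6 in turn bears an amino group. The products, `C[C:1]([N:6](N)[C:7](=O)O)=[C:5]=N` and `C[C:7](=O)[N:6](N)[C:1](C)=[C:5]=N`, have C7 on N6. Between reactant and product C7-N6 forms and the bond between C5 and C7 breaks. The reacting atoms C7, C5, C1 and N6 make up a ring of four atoms at the saddle point. The one change in the pair sits on C7 itself, the atom that gives up one bond and takes on another: a hydroxy group in one member, a methyl group in the other.

The forecaster reasoned that the decisive matter would be how readily C7 accepts the incoming N6. It argued that the hydroxy oxygen should feed its lone pair into the carbonyl group, and that this should leave C7 a poorer target for the nitrogen. The forecaster also thought that the acid hydrogen could hold a contact to a neighbouring nitrogen in the reactant, and that this contact should be given up at the saddle point. The methyl group was expected to do neither of these things. The products were judged alike enough that they should not reverse the ordering.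

On conventions, barriers are counted from the reactant as the data set optimised it on its own; unless something else is named they are given in electronic energy, in the gas phase, at B3LYP-D3/TZVP. The energies are the RGD1 data set's own, at B3LYP-D3/TZVP; the set assigned each saddle point to its reaction with a trained classifier and reports no path followed from any of them at a DFT level; bond orders and charges are ours, at B3LYP-D3(BJ)/def2-SVP on the data set's geometries. On the two barriers, the blind forecast that the methyl member would have the lower barrier holds: the barrier in electronic energy at B3LYP-D3/TZVP in the gas phase (above the reactant as the data set optimised it on its own) for the hydroxy member, 66.3 kcal/mol, is higher than that for the methyl member, 59.2 kcal/mol. The calculation gives the effect of the exchange directly: the barrier in electronic energy at B3LYP-D3/TZVP in the gas phase (above the reactant as the data set optimised it on its own) of the hydroxy member lies 7.1 kcal/mol above that of the methyl member. On the size of the gap, the blind forecast of 3.0 kcal/mol for the gap by which the methyl member would lie below the other, both barriers taken in electronic energy at B3LYP-D3/TZVP in the gas phase (above the reactant as the data set optimised it on its own), came out 4.1 kcal/mol too small.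

The two saddle points can now be set side by side, bond by bond. The varied group stands on C7, and the forecast turned on the new bond to nitrogen. For its length the calculation finds that C7-N6 at the transition state of the methyl member, 1.57 Å, and that bond at the transition state of the hydroxy member, 1.60 Å, are about the same. For what follows, by bond order is meant the Wiberg bond order in the IAO basis, at B3LYP-D3(BJ)/def2-SVP on the data set's geometries. By that measure the share of its change in bond order that C7-N6 has made at the transition state of the methyl member, 67%, and that at the transition state of the hydroxy member, 65%, are about the same. The other bond at C7 is the one to C5. Here the calculation finds that C5-C7 at the transition state of the methyl member, 2.24 Å, is longer than C7-C5 at the transition state of the hydroxy member, 2.13 Å, while the share of its change in bond order that C5-C7 has made at the transition state of the methyl member, 72%, and the share of its change in bond order that C7-C5 has made at the transition state of the hydroxy member, 67%, are about the same. Within the methyl member, at the transition state of the methyl member, C5-C7 and C7-N6 are about equally far along. As to position, the transition state is late in both members. For the product side the calculation gives that the reaction energy in electronic energy at B3LYP-D3/TZVP in the gas phase (between the molecules of the two sides, each as the data set optimised it on its own) for the hydroxy member, 11.9 kcal/mol, is higher than that for the methyl member, 8.0 kcal/mol.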